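`C[C:1](C)=[S+:7][O-:5].COC(C[C:6]#[CH:8])OC>>COC(C[C:6]1=[CH:8][C:1](C)(C)[S:7][O:5]1)OC`

`C[C:1](C)=[S+:7][O-:5].CN(C)C(=O)C[C:6]#[CH:8]>>CN(C)C(=O)C[C:6]1=[CH:8][C:1](C)(C)[S:7][O:5]1`

Read from left to right, both reactions drawn here are of one class: each is a 1,3-dipolar cycloaddition of a sulfine (a thiocarbonyl oxide) to an alkyne.

The dimethoxymethyl member and the dimethylcarbamoyl member share one sulfine and one reacting alkyne unit. In the sulfine, C1 carries two methyl groups and is double-bonded to S7, which bears a formal positive charge and is joined to O5, which bears a formal negative charge. The partner in each case is a terminal alkyne, with C8 as the end carbon, carrying hydrogen, and C6 as the inner carbon of the triple bond. Two bonds form in each reaction, C1-C8 and O5-C6, and no bond is drawn as breaking. C1-S7 drops to a single bond, and C8-C6 drops to a double bond. The changed group stands on the methylene carbon attached to C6: it is one atom removed from that reacting atom. In the dimethoxymethyl member this group is a carbon with one hydrogen and two methoxy groups; in the dimethylcarbamoyl member it is a carbonyl carbon bonded to a dimethylamino nitrogen. Each product is a neutral ring of five atoms, O5, S7, C1, C8 and C6, with the two methyl groups on C1 and the side chain on C6.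

Gaps of 1.0 kcal/mol or less are left uncalled; each structure is optimised at B3LYP-D3(BJ)/def2-SVP, and the harmonic frequencies are computed on it at the same level; both members' barriers are counted from the separated molecules; all barriers here come from one level, B3LYP-D3(BJ)/def2-SVP, in the gas phase; 298.15 K and 1 atm, ideal gas, are the conditions of the free energies; from two separated molecules a barrier in free energy also counts the free motion that is lost when the two move as one at the saddle point, which the electronic energy leaves out. In electronic energy the barrier is 10.9 kcal/mol for the dimethoxymethyl member and 11.7 kcal/mol for the dimethylcarbamoyl member; at 0.8 kcal/mol apart the two are too close to call. In free energy the calculation gives 25.4 kcal/mol for the dimethoxymethyl member and 26.6 kcal/mol for the dimethylcarbamoyl member: the dimethoxymethyl member has the lower one, by 1.2 kcal/mol. From electronic energy to free energy the dimethoxymethyl member's barrier moves by +14.5 kcal/mol and the dimethylcarbamoyl member's by +14.9 kcal/mol; taken as the dimethylcarbamoyl member's barrier less the dimethoxymethyl member's, the gap is +0.8 kcal/mol in electronic energy and +1.2 kcal/mol in free energy, a move of 0.4 kcal/mol. Taking the counted pairs of the class together, 562 pairs of 457 reactions, the same change of the kind of energy moves a barrier by 13.5 kcal/mol in the median and a pair's gap by 0.4 kcal/mol, sizes without sign; eight of ten gaps move by 0.7 kcal/mol or less; 276 of the pairs have a gap that is called in electronic energy: in free energy the order is kept in 221 of these, turned round in none and too close to call in 55; the count holds this pair too. As for a further pair of this class, the gap in free energy is usually found within 0.7 kcal/mol of the gap in electronic energy; a barrier by itself moves by 13.5 kcal/mol in the median, at least twice as far as a gap (0.4 kcal/mol); how true the harmonic treatment is lies outside these numbers. This pair's gap moves by 0.4 kcal/mol, within the 0.7 kcal/mol that eight of ten keep; the order of the two is too close to call in electronic energy and called in free energy, with the dimethoxymethyl member the lower.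

How often such an estimate holds was counted on some computed cases of the class; for further cases it may hold less often.

Oxidised sulfur needs a larger basis than def2-SVP. Outside that comparison, on the same geometries, the more reliable ωB97M-V/def2-TZVP gives electronic barriers of 21.4 kcal/mol for the dimethoxymethyl member and 22.2 kcal/mol for the dimethylcarbamoyl member.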